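For `N#Cc1cn[nH:1][c:8](=[O:7])c1.[OH2:6]>>N#Cc1cn[n:1][c:8]([OH:7])c1.[OH2:6]`, what does the transition state look like, and what does the passage cost? As drawn, from left to right, this step is a tautomerisation by a 1,3-proton shift over one relay molecule. Partner A is `N#Cc1cn[nH:1][c:8](=[O:7])c1`, which bears N1, H1, O7 and C8, and partner B is `[OH2:6]`, which bears H6 and O6.

The answer starts from the drawing. Partner A is a six-membered ring with two adjacent nitrogen atoms. N1 carries H1 and is bonded to C8, and C8 carries O7. A cyano group stands on the ring carbon two positions away from C8. Two bonds form, H1-O6 and O7-H6, and two break, H1-N1 and O6-H6. C8-O7 drops to a single bond. O6 receives one hydrogen and gives up another, so partner B leaves with a different hydrogen from the one it brought.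

Does an intermediate stand between the two sides? The path has a single stage.

What, then, does the saddle point look like? The optimised structure has lengths of 1.12 Å for H1-O6 and 1.36 Å for O7-H6 and 1.44 Å for H1-N1 and 1.12 Å for O6-H6 at the transition state, and it carries a single imaginary frequency of 987i cm-1.

How far has each bond come at that point? Bond orders are Wiberg bond orders in the IAO basis and charges are IAO charges, at B3LYP-D3(BJ)/ma-def2-SVP (with p functions on hydrogen). Which bonds move as a pair? Along the path H1-O6 and H1-N1 change together, and along the path O7-H6 and O6-H6 change together. H1-O6 stands at 64% of its change in bond order at the transition state, and H1-N1 stands at 64% of its change in bond order. For the other pair, O7-H6 stands at 39% of its change in bond order, and O6-H6 stands at 39% of its change in bond order. Comparing one bond from each pair, at the transition state, O6-H6 is less advanced than H1-N1.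

Where between the two ends does this place the structure? The four forming and breaking bonds have made 51% of their change in bond order on average at the transition state, and this is a central transition state.

Which partner gives electrons? Partner B has given up 0.15 e of charge at the transition state, and partner A has taken up 0.15 e of charge at the transition state. On partner B the charges are O6 with a charge of -0.75 e at the reactant end of the path and O6 with a charge of -0.60 e at the transition state. On partner A the nitrogen shows N1 with a charge of -0.13 e at the reactant end of the path and N1 with a charge of -0.20 e at the transition state.

How high is the passage, and where does the step end? The level is ωB97M-V/def2-TZVP//B3LYP-D3(BJ)/ma-def2-SVP (with p functions on hydrogen) in a conductor-like polarizable continuum model of water, the energies are given in electronic energy and a barrier is counted from the separated molecules, unless something else is named; the geometries were optimised in that medium too. The climb comes out as a 13.3 kcal/mol barrier at ωB97M-V/def2-TZVP//B3LYP-D3(BJ)/ma-def2-SVP (with p functions on hydrogen) in a conductor-like polarizable continuum model of water, in electronic energy, above the separated molecules. The step closes with a reaction energy of 7.2 kcal/mol at ωB97M-V/def2-TZVP//B3LYP-D3(BJ)/ma-def2-SVP (with p functions on hydrogen) in a conductor-like polarizable continuum model of water, in electronic energy, between the separate, relaxed molecules of the two sides.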